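`O=[C:7]1[CH2:8][CH:9]=[C:2](F)[C@@H:3](c2ccccc2)[O:1]1`

Look first at the six-membered ring and at what hangs on it, before you think about any energy. C3 carries a phenyl group and a hydrogen, and it is bonded to the ring oxygen O1. Its neighbour C2 carries a fluorine and is joined to C9 by the ring's one carbon-carbon double bond. On the other side of O1 stands the carbonyl carbon C7, and C7 is joined to C8, a methylene carbon that links it to C9. So the phenyl group and the fluorine both sit at one end of the ring, and the methylene group sits at the other.

Here is the step as drawn: `O=[C:7]1[CH2:8][CH:9]=[C:2](F)[C@@H:3](c2ccccc2)[O:1]1>>O=[C:7]=[O:1].F/[C:2]([CH:9]=[CH2:8])=[CH:3]\c1ccccc1`.

As drawn, from left to right, this step is a retro-hetero-Diels-Alder loss of carbon dioxide from a 3,6-dihydro-2-pyranone to a diene.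

What can you read off that drawing? C3-O1 breaks and C8-C7 breaks. C8-C9 rises to a double bond, C2-C3 rises to a double bond and O1-C7 rises to a double bond, while C9-C2 drops to a single bond. The two fragments are easy to see: C7 leaves with both of its oxygens, and the four-carbon chain stays behind with the fluorine on C2 and the phenyl group on C3. To follow these bonds you need a yardstick: bond orders are Wiberg bond orders in the IAO basis and charges are IAO charges.

What would you expect from the structures alone? Here is how a forecaster reasoned before any number was known. The forecaster reasoned that stretching C3-O1 would place developing radical or cationic character on a benzylic, allylic carbon that the phenyl ring would delocalize. It thought that the fluorine on C2 could also help that site through its lone pairs, which is probably mistaken, since C2 is the middle carbon of the allyl unit, where a lone-pair donor can do little for a charge or radical at C3. Cleavage of C8-C7 should leave such character on a simple methylene carbon with no comparable help. So the forecaster expected C3-O1 to give way before C8-C7. It expected both bonds to break through a single saddle with no minimum between them. The forecaster argued that a step with a weak driving force would have a central transition state. The forecaster thought that the barrier to losing carbon dioxide from this ring should be high. It reasoned that the help at C3-O1 would lower that barrier somewhat.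

Now to the calculation. The level is B3LYP-D3(BJ)/def2-SVP in the gas phase and the energies are given in electronic energy, unless something else is named; a barrier is counted from the minimum at the reactant end of the path.

Keep your eye on the two breaking bonds, C8-C7 and C3-O1, and stop for a moment on the way up. 27% into the stretch of the path in which the bonds change, the electronic energy at B3LYP-D3(BJ)/def2-SVP in the gas phase stands at 26.2 kcal/mol above the minimum at the reactant end of the path; C8-C7 is 1.55 Å long (bond order 0.91), C3-O1 is 1.89 Å long (0.61).

Is there a resting place on the way across, or one climb over one summit? The blind forecast that the path would run in one stage holds: the path has a single stage.

Where on the path does that summit lie? The transition state comes at 53% of the stretch of the path in which the bonds change. As for its position judged from the bonds, the blind forecast that the transition state would be central holds: judged by how far the bond changes have come, the transition state is central.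

How high is the summit? The path's own top carries a barrier of 33.3 kcal/mol in electronic energy above the minimum at the reactant end of the path at B3LYP-D3(BJ)/def2-SVP in the gas phase. Right beside it stands a barrier of 41.0 kcal/mol in electronic energy above the minimum at the reactant end of the path at ωB97M-V/def2-TZVP//B3LYP-D3(BJ)/def2-SVP in the gas phase. On the height, the blind forecast of 37.0 kcal/mol for the barrier in electronic energy above the minimum at the reactant end of the path at B3LYP-D3(BJ)/def2-SVP in the gas phase was 3.7 kcal/mol too high.

Do the two bonds change in one movement, or one after the other? Take each bond in turn and ask where its change is at its midpoint. C3-O1 reaches half of its change at 39% of the stretch of the path in which the bonds change. C8-C7 reaches half of its change at 66% of that stretch. At the summit itself, C3-O1 is further along than C8-C7 at the transition state. The blind forecast that C3-O1 would change before C8-C7 along the path holds: along the path C8-C7 lags behind C3-O1.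

Now go over the summit and look at the same two bonds once more, on the far side. 97% into the stretch of the path in which the bonds change, the electronic energy at B3LYP-D3(BJ)/def2-SVP in the gas phase stands at 13.6 kcal/mol above the minimum at the reactant end of the path; C8-C7 is 2.33 Å long (bond order 0.09), C3-O1 is 2.48 Å long (0.02). At 97% of that stretch the path is not yet at its end: the energy there lies 20.4 kcal/mol above the minimum at the product end of the path. The whole step has a -6.8 kcal/mol reaction energy in electronic energy between the minima at the two ends of the path at B3LYP-D3(BJ)/def2-SVP in the gas phase.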